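Reading `CCC[C:6]#[N+:9][S-:5].COC[CH:8]=[CH2:4]>>CCC[C:6]1=[N:9][S:5][CH2:4][C@@H:8]1COC`, two bonds have to be made, C6-C8 and S5-C4, and none has to break outright. The triple bond C6-N9 of `CCCC#[N+][S-]` is drawn as a double bond on the right. C8-C4, the double bond of `C=CCOC`, drops to a single bond.

N9 carries a formal positive charge and S5 a formal negative charge. C6 bears the propyl chain and C8 bears the methoxymethyl group. C6 and S5 each take one alkene carbon, and the product contains a five-membered ring of C6, N9, S5, C4 and C8.

The step drawn here, read from left to right, is a 1,3-dipolar cycloaddition of a nitrile sulfide to an alkene.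

Where do the energies of this step come from? The saddle point and the minima on both sides were optimised at B3LYP-D3(BJ)/def2-SVP, and each further level named below is a single point on those structures.

How high is the barrier at the level of the optimisation, and what is the reaction energy? Energies are given in electronic energy at B3LYP-D3(BJ)/def2-SVP in the gas phase, unless something else is named, and a barrier is counted from the separated molecules. The step has a barrier of 4.2 kcal/mol in electronic energy above the separated molecules at B3LYP-D3(BJ)/def2-SVP in the gas phase. Its balance is a -44.3 kcal/mol reaction energy in electronic energy between the separate, relaxed molecules of the two sides at B3LYP-D3(BJ)/def2-SVP in the gas phase.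

What comes out when the functional of the optimisation is kept and the basis set is replaced? This single point gives a barrier of 7.7 kcal/mol in electronic energy above the separated molecules at B3LYP-D3(BJ)/def2-TZVP//B3LYP-D3(BJ)/def2-SVP in the gas phase. The step then has a -40.6 kcal/mol reaction energy in electronic energy between the separate, relaxed molecules of the two sides at B3LYP-D3(BJ)/def2-TZVP//B3LYP-D3(BJ)/def2-SVP in the gas phase. Going from B3LYP-D3(BJ)/def2-SVP to B3LYP-D3(BJ)/def2-TZVP//B3LYP-D3(BJ)/def2-SVP, in electronic energy in the gas phase, raises the barrier, counted from the separated molecules, by 3.5 kcal/mol.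

What comes out when the basis set of the optimisation is kept and the functional is replaced? Here the step has a barrier of 3.7 kcal/mol in electronic energy above the separated molecules at PBE0-D3(BJ)/def2-SVP//B3LYP-D3(BJ)/def2-SVP in the gas phase. Its balance is a -53.0 kcal/mol reaction energy in electronic energy between the separate, relaxed molecules of the two sides at PBE0-D3(BJ)/def2-SVP//B3LYP-D3(BJ)/def2-SVP in the gas phase. Going from B3LYP-D3(BJ)/def2-SVP to PBE0-D3(BJ)/def2-SVP//B3LYP-D3(BJ)/def2-SVP, in electronic energy in the gas phase, moves the barrier, counted from the separated molecules, by 0.5 kcal/mol, which counts as about the same.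

And with that functional on the other basis set? The saddle point now stands at a barrier of 6.8 kcal/mol in electronic energy above the separated molecules at PBE0-D3(BJ)/def2-TZVP//B3LYP-D3(BJ)/def2-SVP in the gas phase. The two sides are separated by a -51.1 kcal/mol reaction energy in electronic energy between the separate, relaxed molecules of the two sides at PBE0-D3(BJ)/def2-TZVP//B3LYP-D3(BJ)/def2-SVP in the gas phase. Going from B3LYP-D3(BJ)/def2-SVP to PBE0-D3(BJ)/def2-TZVP//B3LYP-D3(BJ)/def2-SVP, in electronic energy in the gas phase, raises the barrier, counted from the separated molecules, by 2.5 kcal/mol.

One level remains, ωB97X-D/def2-TZVP, and what does it give? The step has a barrier of 11.5 kcal/mol in electronic energy above the separated molecules at ωB97X-D/def2-TZVP//B3LYP-D3(BJ)/def2-SVP in the gas phase. Its balance is a -47.8 kcal/mol reaction energy in electronic energy between the separate, relaxed molecules of the two sides at ωB97X-D/def2-TZVP//B3LYP-D3(BJ)/def2-SVP in the gas phase. Going from B3LYP-D3(BJ)/def2-SVP to ωB97X-D/def2-TZVP//B3LYP-D3(BJ)/def2-SVP, in electronic energy in the gas phase, raises the barrier, counted from the separated molecules, by 7.3 kcal/mol.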